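`COC(OC)[C@@H:3]1[C:2](=O)[CH:9]=[C:8]1Cl`

A dimethoxymethyl group and a hydrogen sit on C3, a carbonyl oxygen on C2, a hydrogen on C9 and a chlorine on C8 in the step drawn as `COC(OC)[C@@H:3]1[C:2](=O)[CH:9]=[C:8]1Cl>>COC(OC)/[CH:3]=[C:8](/Cl)[CH:9]=[C:2]=O`.

The step drawn here, read from left to right, is an electrocyclic ring opening of a cyclobutenone to a vinylketene.

What is the reactant? It is `COC(OC)[C@@H:3]1[C:2](=O)[CH:9]=[C:8]1Cl`, a four-membered ring of the carbons C2, C3, C8 and C9. The ring holds one carbon-carbon double bond, C9-C8, and a ketone at C2. C3 is the saturated ring carbon and a stereocentre, bonded within the ring to the carbonyl carbon C2 and to the chlorine-bearing carbon C8. The two methoxy groups share one carbon outside the ring, and that carbon is bonded to C3.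

Which bonds change? C2-C3 breaks, and with it the ring is lost. This is the one bond on the list that breaks, and no bond forms between atoms that were apart. The other three bonds of the ring stay in place and change their drawn order. C8-C3 rises to a double bond, C9-C8 drops to a single bond, and C2-C9 rises to a double bond.

What is new in the product? It is the open chain `COC(OC)/[CH:3]=[C:8](/Cl)[CH:9]=[C:2]=O`. C2 now stands at the end of the chain as a ketene carbon, doubly bonded to both C9 and its oxygen. C3 has lost its stereocentre, and across the new C3-C8 double bond the dimethoxymethyl group and the chlorine are drawn trans.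

The geometries come from B3LYP-D3(BJ)/def2-SVP; the barriers, electronic energies in the gas phase, count from the reactant at its lowest located minimum. At B3LYP-D3(BJ)/def2-SVP this step's barrier is 25.7 kcal/mol, at ωB97M-V/def2-TZVP 29.0 kcal/mol: a move by +3.3 kcal/mol. Eight of ten of the 578 steps of its class computed alike show a move between +2.4 kcal/mol and +4.4 kcal/mol, with a median of +3.4 kcal/mol: this step lies inside that span. In eight of ten or more of these steps the class's median, added to the barrier at B3LYP-D3(BJ)/def2-SVP, gave the barrier at ωB97M-V/def2-TZVP to within 1.0 kcal/mol: on a next step of the class computed alike allow for that much. Tried on this step: 29.1 kcal/mol expected, 29.0 kcal/mol found at ωB97M-V/def2-TZVP: off by 0.1 kcal/mol, inside the allowance.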